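`O=[c:9]1[o:5][c:6](-c2ccc(Br)o2)[n:4][s:7]1`

C6 of the five-membered ring in `O=[c:9]1[o:5][c:6](-c2ccc(Br)o2)[n:4][s:7]1` bears a furan ring through a carbon-carbon bond, and that furan ring has a bromine atom on its other carbon next to the furan oxygen. C6 is also bonded to O5 and N4. C9, the carbonyl carbon of the ring, bears the exocyclic oxygen and is bonded to O5 and S7, and N4 links S7 to C6. The whole step as drawn is `O=[c:9]1[o:5][c:6](-c2ccc(Br)o2)[n:4][s:7]1>>O=[C:9]=[O:5].Brc1ccc([C:6]#[N+:4][S-:7])o1`. As drawn, from left to right, this step is a loss of carbon dioxide from a 1,3,4-oxathiazol-2-one to a nitrile sulfide. One molecule stands on the left and two on the right. `O=[C:9]=[O:5]` is the carbon dioxide, built from C9, O5 and the exocyclic oxygen. `[S-:7][N+:4]#[C:6]c1ccc(Br)o1` is the nitrile sulfide, a chain of the furan carbon, C6, N4 and S7. C6-O5 breaks, and S7-C9 breaks. No pair of atoms that stands apart on the left is joined on the right. C9-O5 rises to a double bond, and C6-N4 is drawn as a triple bond on the right. The reactant as drawn has no formal charges, whereas the nitrile sulfide has a formal positive charge on N4 and a formal negative charge on S7. In the products, C9 is the sole partner of O5, and N4 is the sole partner of S7. Reaction energies are differences between the separate, relaxed molecules of the two sides; both levels are run on one set of geometries, from B3LYP-D3(BJ)/def2-SVP; electronic energies in the gas phase are used throughout. This step's reaction energy reads 13.2 kcal/mol at B3LYP-D3(BJ)/def2-SVP and 11.0 kcal/mol at B3LYP-D3(BJ)/def2-TZVP, a shift of -2.2 kcal/mol. Over 261 counted steps of this class, the shift has its median at -2.9 kcal/mol; -3.2 kcal/mol to -2.2 kcal/mol holds eight of ten; this step, one of those counted, lies at the upper end of that span. For a further step of this class, take 2.9 kcal/mol off the value at B3LYP-D3(BJ)/def2-SVP, and the result estimates its reaction energy at B3LYP-D3(BJ)/def2-TZVP, give or take 0.7 kcal/mol, that span's farthest reach from its median; that margin is on the change of level alone. Applied to this step, the rule turns 13.2 kcal/mol into 10.3 kcal/mol (less 2.9 kcal/mol); the calculation at B3LYP-D3(BJ)/def2-TZVP has 11.0 kcal/mol; 0.7 kcal/mol apart, inside the margin. B3LYP-D3(BJ)/def2-TZVP puts this step's reaction energy too low: on the same geometries ωB97M-V/def2-TZVP gives +22.0 kcal/mol.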